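`COC(=O)[C@:5]12C[C@H](F)[C@H:2]([CH:3]=[CH:4]1)[O:9][C:1]2=O`

Look first at the bicyclic reactant and at what sits on the atoms that will react. C5 is a quaternary carbon: it carries the ester group, and it is bonded to the lactone carbonyl carbon C1, to the alkene carbon C4 and to a ring methylene. C2 carries the lactone oxygen O9 and a hydrogen, and its neighbours are the other alkene carbon C3 and the carbon that bears the fluorine. C1 and O9 make up the lactone bridge between C5 and C2.

Here is the step as drawn: `COC(=O)[C@:5]12C[C@H](F)[C@H:2]([CH:3]=[CH:4]1)[O:9][C:1]2=O>>COC(=O)[C:5]1=[CH:4][CH:3]=[CH:2][C@@H](F)C1.O=[C:1]=[O:9]`. The step drawn here, read from left to right, is a retro-Diels-Alder loss of carbon dioxide from the bicyclic adduct of a 2-pyrone and an alkene.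

Which bonds change in the drawing? C5-C1 breaks and C2-O9 breaks, and the bridge leaves as carbon dioxide. C5-C4 rises to a double bond, C3-C2 rises to a double bond, C4-C3 drops to a single bond, and O9-C1 rises to a double bond.

So what would you expect from the structures alone? The forecaster reasoned that with no new bond between fragments the path would run in one stage, from a single transition state down to the diene and carbon dioxide. The forecaster reasoned that the oxygen lone pairs would begin to build the carbon dioxide pi system as C2-O9 loosened, and that the allylic position at C2 would take up the slack. The forecaster thought that the ester on C5 would stabilise negative or radical character there late in the process. The forecaster concluded that C2-O9 would stretch earlier and that C5-C1 would follow once the carboxylate-like fragment had nearly formed. The forecaster judged that the gain of a conjugated diene and carbon dioxide would be set against two strong sigma bonds being stretched, and that the transition state should sit near the middle. The forecaster expected the conjugating ester to lower the barrier from the unsubstituted case.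

Now for the path itself, where the level is B3LYP-D3(BJ)/def2-SVP in the gas phase, the energies are given in electronic energy and a barrier is counted from the minimum at the reactant end of the path, unless something else is named. As for the bonds, the charges are IAO charges and the bond orders are of Wiberg's kind, in the IAO basis.

Keep your eye on C5-C1 and C2-O9: 24% into the stretch of the path in which the bonds change, the electronic energy at B3LYP-D3(BJ)/def2-SVP in the gas phase stands at 20.7 kcal/mol above the minimum at the reactant end of the path; C5-C1 is 1.62 Å long (bond order 0.82), C2-O9 is 1.86 Å long (0.63).

Where does the transition state lie? The transition state is reached at 50% of the stretch of the path in which the bonds change.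

How high is it? The calculation finds a barrier that comes to 36.2 kcal/mol above the minimum at the reactant end of the path, in electronic energy at ωB97M-V/def2-TZVP//B3LYP-D3(BJ)/def2-SVP in the gas phase. Beside it stands a barrier that comes to 29.5 kcal/mol above the minimum at the reactant end of the path, in electronic energy at B3LYP-D3(BJ)/def2-SVP in the gas phase. The blind forecast of 29.0 kcal/mol for the barrier in electronic energy above the minimum at the reactant end of the path at B3LYP-D3(BJ)/def2-SVP in the gas phase came out 0.5 kcal/mol too low, which counts as a hit.

The blind forecast that the transition state would be central holds: early or late is judged here by the bond orders: on average the two breaking bonds have come 54% of their way at the transition state (early under 40%, late over 60%), which makes it central; the place on the way, in per cent of the stretch, is a second measure.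

Do C2-O9 and C5-C1 change together or one after the other? The blind forecast that C2-O9 would change before C5-C1 along the path holds: along the path C5-C1 lags behind C2-O9. Bond by bond, C2-O9 reaches half of its change at 39% of the stretch of the path in which the bonds change, and C5-C1 reaches half of its change at 55% of that stretch.

How many stages does the path have? The blind forecast that the path would run in one stage holds: the path runs in one stage.

Now look at C5-C1 and C2-O9 once more: 96% into the stretch of the path in which the bonds change, the electronic energy at B3LYP-D3(BJ)/def2-SVP in the gas phase stands at 8.4 kcal/mol above the minimum at the reactant end of the path; C5-C1 is 2.39 Å long (bond order 0.08), C2-O9 is 2.39 Å long (0.03).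

At 96% of that stretch the path is not yet at its end: the energy there lies 22.5 kcal/mol above the minimum at the product end of the path. The calculation gives a reaction energy that comes to -14.1 kcal/mol between the minima at the two ends of the path, in electronic energy at B3LYP-D3(BJ)/def2-SVP in the gas phase.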